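Same starting ring, same bond changes, two names for the paths: the E-alkene path and the Z-alkene path. The reactant is `COC[C@H:3]1[CH:5]=[CH:2][CH2:6][O:9][C:8]1=O` on the E-alkene path and `COC[C@@H:3]1[CH:5]=[CH:2][CH2:6][O:9][C:8]1=O` on the Z-alkene path, the two drawn with opposite configuration at C3. These are mirror images, and either enantiomer can take either path. Labelled, the two reactions are `COC[C@H:3]1[CH:5]=[CH:2][CH2:6][O:9][C:8]1=O>>COC/[CH:3]=[CH:5]/[CH:2]=[CH2:6].O=[C:8]=[O:9]` and `COC[C@@H:3]1[CH:5]=[CH:2][CH2:6][O:9][C:8]1=O>>COC/[CH:3]=[CH:5]\[CH:2]=[CH2:6].O=[C:8]=[O:9]`.

Reading the ring: C3, C5, C2, C6, O9 and C8 make a six-membered ring. C3 carries the methoxymethyl group, C5 and C2 share the ring double bond, C6 is the methylene attached to the ring oxygen O9, and C8 is the carbonyl carbon. Two bonds break, C3-C8 and C6-O9. C3-C5 rises to a double bond, C2-C6 rises to a double bond, C5-C2 drops to a single bond, and O9-C8 rises to a double bond. All six ring bonds are involved, then. Carbon dioxide leaves with C8 and O9, and C3, C5, C2 and C6 end up as the diene.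

The fork lies in the geometry of the new double bond at C3-C5: the E-alkene path ends in `C=C/C=C/COC`, the Z-alkene path in `C=C/C=C\COC`. Open questions for these notes: at each transition state, which of the two breaking bonds has come further? How high is each barrier? Where do the two transition states differ?

For tracking progress, by bond order is meant the Wiberg bond order in the IAO basis, at B3LYP-D3(BJ)/def2-SVP.

E-alkene path, breaking bonds: at the E-alkene transition state, C3-C8 is less advanced than C6-O9. The two bond changes on this path come with a synchronicity of 0.73 at the E-alkene transition state.

Z-alkene path, same question: at the Z-alkene transition state, C6-O9 is further along than C3-C8. Here the calculation has a synchronicity of 0.68 at the Z-alkene transition state.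

Now the heights, both counted from the common zero. What follows is electronic energy at ωB97M-V/def2-TZVP on geometries from B3LYP-D3(BJ)/def2-SVP in the gas phase wherever nothing else is named, with each barrier counted from the reactant at its lowest located minimum. For the two saddle points, going from the Z-alkene path to the E-alkene path lowers the barrier in electronic energy above the reactant at its lowest located minimum at ωB97M-V/def2-TZVP//B3LYP-D3(BJ)/def2-SVP in the gas phase by 5.5 kcal/mol, from 52.0 kcal/mol to 46.5 kcal/mol.

On these barriers, the E-alkene path is favoured over the Z-alkene path, of the paths computed.

What sets the two transition states apart? Bond progress comes next: the two paths are about the same in the mean share of their change in bond order that the two breaking bonds have made, the share of its change in bond order that C3-C8 has made and the share of its change in bond order that C6-O9 has made, all at the transition state. Their place along the path is the next thing to note: the transition state is central in both paths.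

And the product side, with the diene and carbon dioxide apart? The reaction energy in electronic energy between the separate, relaxed molecules of the two sides at ωB97M-V/def2-TZVP//B3LYP-D3(BJ)/def2-SVP in the gas phase on the Z-alkene path, 3.3 kcal/mol, is higher than that on the E-alkene path, 1.7 kcal/mol.

Final entry for these notes, the barriers at the geometry's own method: the barrier in electronic energy above the reactant at its lowest located minimum at B3LYP-D3(BJ)/def2-SVP in the gas phase on the E-alkene path, 40.9 kcal/mol, is lower than that on the Z-alkene path, 46.2 kcal/mol.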